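Let us start with what the drawing tells you. The reactant is `N#CC[C@@H:5]([CH:6]=[CH2:7])[O:3][C:4]#[N:9]`. C5 is a stereocentre carrying three groups worth naming: a vinyl group made of C6 and C7, a methylene arm that ends in a cyano group, and the oxygen O3. That oxygen in turn holds a cyanate unit, O3 to C4 and C4 to N9 by a triple bond. The product is `N#CC/[CH:5]=[CH:6]/[CH2:7][N:9]=[C:4]=[O:3]`. Here the nitrogen sits on C7, the double bond lies between C5 and C6, and the heteroatom unit has become an isocyanate. The cyanomethyl arm is the same on both sides of the arrow.

Which bonds have to change? N9-C7 forms. O3-C5 breaks. C5-C6 rises to a double bond, and C6-C7 drops to a single bond. C4-O3 rises to a double bond, while N9-C4 goes from triple to double. Count the atoms involved: O3, C4, N9, C7, C6, C5. At the transition state the reacting atoms form a ring of six atoms.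

That leaves you with questions the drawing cannot settle. Does the bond to oxygen give way while the bond to nitrogen closes, or does one of them run in front? Where on the path does the transition state lie? How high is the barrier?

Two conventions, and then we walk. For the bonds, by bond order is meant the Wiberg bond order in the IAO basis. For the energies, what follows is electronic energy at B3LYP-D3(BJ)/def2-SVP in the gas phase wherever nothing else is named, with each barrier counted from the minimum at the reactant end of the path.

Begin near the reactant end and look at the two ends of the chain, the gap from nitrogen to the terminal carbon and the bond from oxygen to the stereocentre: 3% into the stretch of the path in which the bonds change, the electronic energy at B3LYP-D3(BJ)/def2-SVP in the gas phase stands at 6.8 kcal/mol above the minimum at the reactant end of the path; N9-C7 is 2.78 Å long (bond order 0.03), O3-C5 is 1.57 Å long (0.75).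

Where is the top? In the calculation, the transition state lies at 34% of the stretch of the path in which the bonds change. Keep your eye on the same two contacts there: 34% into the stretch of the path in which the bonds change, the electronic energy at B3LYP-D3(BJ)/def2-SVP in the gas phase stands at 14.0 kcal/mol above the minimum at the reactant end of the path; N9-C7 is 2.44 Å long (bond order 0.18), O3-C5 is 2.01 Å long (0.35). The height of this saddle point comes out as a barrier of 14.0 kcal/mol in electronic energy above the minimum at the reactant end of the path at B3LYP-D3(BJ)/def2-SVP in the gas phase. On the same geometry, a second functional with its own basis set yields a barrier of 18.6 kcal/mol in electronic energy above the minimum at the reactant end of the path at ωB97M-V/def2-TZVP//B3LYP-D3(BJ)/def2-SVP in the gas phase.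

Now move on toward the product end. What is there to look at next? Again the nitrogen contact and the oxygen contact, and the energy relative to where you started: 75% into the stretch of the path in which the bonds change, the electronic energy at B3LYP-D3(BJ)/def2-SVP in the gas phase stands at 1.0 kcal/mol below the minimum at the reactant end of the path; N9-C7 is 1.80 Å long (bond order 0.67), O3-C5 is 2.43 Å long (0.05).

You can set these points side by side yourself and read what each contact has done. What remains is the question of sequence. Do the two bonds change as a pair? The computed path has an answer for you: along the path N9-C7 lags behind O3-C5.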